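`CN(C)[C:1](=[S:9])[O:6][CH2:4]/[CH:5]=[CH:2]/c1cc(F)cc(F)c1`

The bond to make is S9-C2 and the bond to break is O6-C4, and you read both off this drawing: `CN(C)[C:1](=[S:9])[O:6][CH2:4]/[CH:5]=[CH:2]/c1cc(F)cc(F)c1>>CN(C)[C:1]([S:9][C@H:2](c1cc(F)cc(F)c1)[CH:5]=[CH2:4])=[O:6]`. As drawn, from left to right, this step is a [3,3] rearrangement of an O-allylic thiono compound to the S-allylic thiolo compound, drawn as one step.

Now look at the rest of the drawing. The other bonds in the chain change as well: C1-O6 rises to a double bond, S9-C1 drops to a single bond, C4-C5 rises to a double bond and C5-C2 drops to a single bond. What sits on the reacting atoms? C1 carries the dimethylamino group, C4 is a methylene end, and C2 carries the phenyl ring with its two fluorines.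

That leaves you with some open questions. How long are the two key bonds at the saddle point? Which of them has come further? Does anything stop halfway along the path? Keep one convention in mind for what comes: charges are IAO charges and bond orders are Wiberg bond orders in the IAO basis, at B3LYP-D3(BJ)/def2-SVP.

Start with the geometry. The reacting atoms lie in a ring of six atoms, and its shape is a chair. The optimised structure has S9-C2 at 2.63 Å and O6-C4 at 1.94 Å at the transition state. For comparison, the reactant has an O6-C4 distance of 1.44 Å at the reactant end of the path, and the product has an S9-C2 distance of 1.86 Å at the product end of the path.

How far has each bond come? S9-C2 has made 28% of its change in bond order at the transition state, and O6-C4 has made 56% of its change in bond order. As for the sequence, along the path S9-C2 lags behind O6-C4. And where does the saddle point lie between the two ends? On average the two forming and breaking bonds stand at 42% of their change in bond order at the transition state, and this is a central transition state. Is there an intermediate to look for? The path runs in one stage.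

What moves as you cross the saddle point? You find a single imaginary frequency of 350i cm-1, and O6-C4 makes up 81% of the stretching of the two forming and breaking bonds in the imaginary mode.

Where does the charge go? Take the oxygen that is leaving C4: the calculation has a charge of -0.33 e on O6 at the reactant end of the path and a charge of -0.45 e on O6 at the transition state. Then take the sulfur on its way to C2, with a charge of -0.31 e on S9 at the reactant end of the path and a charge of -0.25 e on S9 at the transition state.

Now you can ask about energy. Unless the sentence names something else, read every energy as electronic energy at ωB97M-V/def2-TZVP on geometries from B3LYP-D3(BJ)/def2-SVP in the gas phase and every barrier as measured from the minimum at the reactant end of the path. How high is the climb? The calculation gives a barrier that comes to 33.1 kcal/mol above the minimum at the reactant end of the path, in electronic energy at ωB97M-V/def2-TZVP//B3LYP-D3(BJ)/def2-SVP in the gas phase. And where does the step end? It closes with a -8.4 kcal/mol reaction energy between the minima at the two ends of the path, in electronic energy at ωB97M-V/def2-TZVP//B3LYP-D3(BJ)/def2-SVP in the gas phase.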